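`C[C:4]1=[C:9](F)[CH2:6][N:7]=[N:5][CH2:1]1>>C[C:4]([C:9](F)=[CH2:6])=[CH2:1].[N:7]#[N:5]`

`C[C:4]1=[C:9](c2cccc(Cl)c2)[CH2:6][N:7]=[N:5][CH2:1]1>>C[C:4]([C:9](c1cccc(Cl)c1)=[CH2:6])=[CH2:1].[N:7]#[N:5]`

Read from left to right, both reactions drawn here are of one class: each is a retro-Diels-Alder loss of dinitrogen from a 3,6-dihydropyridazine to a diene.

One swap separates the two drawings: the fluoro member carries a fluorine on C9, and the 3-chlorophenyl member carries a 3-chlorophenyl group on that same atom. Everything else is shared, so I'll write the rest once for both. Each reactant is a six-membered ring of four carbons and two nitrogens. C1 and C6 are the methylene carbons, each bonded to one ring nitrogen: C1 to N5 and C6 to N7. N5 and N7 share one double bond. C4 and C9 share the other ring double bond, and C4 holds a methyl group. Two bonds break, C6-N7 and C1-N5. Nothing new forms between atoms that started apart. C6-C9 rises to a double bond, and so does C4-C1. C9-C4 drops to a single bond. N5-N7 rises to a triple bond. Note on position: the changed group is on C9, which is in neither breaking bond. C9 is bonded directly to C6, so the group is next to an atom that loses a bond. The products are dinitrogen, from N5 and N7, and an open-chain diene with methylene ends at C1 and C6, the methyl on C4 and the changed group on C9.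

The energies at both levels rest on the geometries optimised at B3LYP-D3(BJ)/def2-SVP; the two barriers have the same kind of zero: the reactant at its lowest located minimum; the barriers are given in electronic energy, in the gas phase; no lower barrier is named where the two lie within 1.0 kcal/mol.

At B3LYP/def2-SVP one finds a barrier of 10.9 kcal/mol for the fluoro member and of 12.0 kcal/mol for the 3-chlorophenyl member, a gap of 1.1 kcal/mol with the fluoro member as the lower.

At B3LYP-D3(BJ)/def2-SVP the barrier is 10.7 kcal/mol for the fluoro member and 11.7 kcal/mol for the 3-chlorophenyl member; at 1.0 kcal/mol apart the two are too close to call.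

With the change of level the fluoro member's barrier moves by -0.2 kcal/mol and the 3-chlorophenyl member's by -0.3 kcal/mol; with its sign, as the 3-chlorophenyl member's barrier less the fluoro member's, the gap reads +1.1 kcal/mol and then +1.0 kcal/mol: a move of 0.1 kcal/mol.

For the 315 pairs counted in this class, which 253 reactions make up, by size, the median move is 0.4 kcal/mol for a barrier and 0.3 kcal/mol for a gap, and eight gaps of ten move by 0.8 kcal/mol or less; among the 159 pairs with a called gap at B3LYP/def2-SVP the order is the same at B3LYP-D3(BJ)/def2-SVP for 128, the other way round for 1 and too close to call for 30; this pair is one of those counted.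

With a further pair of the class in view, take the gap at B3LYP/def2-SVP as the estimate of the gap at B3LYP-D3(BJ)/def2-SVP, usually to within 0.8 kcal/mol; against a gap's 0.3 kcal/mol, a barrier's own median move is 0.4 kcal/mol: more, but not twice as much; the 0.8 kcal/mol comes from the spread of the gaps' moves and says nothing of the error of either level.

This pair's gap moves by 0.1 kcal/mol, within the allowance of 0.8 kcal/mol; the order of the two is called at B3LYP/def2-SVP and too close to call at B3LYP-D3(BJ)/def2-SVP.

How often such an estimate holds was counted on some computed cases of the class; for further cases it may hold less often.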